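`[BH3-:4][NH3+:1].COC[C:6](COC)=[O:8]`

B4 and N1 are joined to each other in `[BH3-:4][NH3+:1]`. B4 carries H4 and two other hydrogens, and N1 carries H1 and two other hydrogens, so each of these two atoms has only the other and hydrogens as neighbours. In `COC[C:6](COC)=[O:8]`, C6 is a carbonyl carbon double-bonded to O8, and on each side of C6 sits a methylene group that bears a methoxy group. C6 has no hydrogen of its own, and O8 has none either.

The whole step as drawn runs `[BH3-:4][NH3+:1].COC[C:6](COC)=[O:8]>>[BH2:4][NH2:1].COC[CH:6](COC)[OH:8]`. The step drawn here, read from left to right, is a transfer of two hydrogens from an amine borane to a carbonyl group.

Read from the drawing, H1 leaves N1 and ends on O8, while H4 leaves B4 and ends on C6. H1-O8 and H4-C6 are the new bonds, H1-N1 and B4-H4 break, and C6-O8 drops to a single bond. On the right-hand side, O8 bears the former H1 as a hydroxyl group, the two methylene groups remain attached to C6, and B4 and N1 each carry two hydrogens.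

That much comes from the drawing, and the rest comes from a calculation. For what follows, the level here is B3LYP-D3(BJ)/def2-SVP in the gas phase and the kind of energy electronic energy, save where another is named; a barrier is measured from the complex of the two partners. Likewise, bond orders are Wiberg bond orders in the IAO basis and charges are IAO charges.

Where on the path does the transition state lie? The transition state lies at 47% of the stretch of the path in which the bonds change.

How high does that summit stand? The calculation gives a 13.7 kcal/mol barrier at B3LYP-D3(BJ)/def2-SVP in the gas phase, in electronic energy, above the complex of the two partners. Beside that figure stands a 17.1 kcal/mol barrier at ωB97M-V/def2-TZVP//B3LYP-D3(BJ)/def2-SVP in the gas phase, in electronic energy, above the complex of the two partners.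

Look now at H1 between N1 and O8, and at H4 between B4 and C6. What are their distances at the summit? At 47% of the stretch of the path in which the bonds change the electronic energy at B3LYP-D3(BJ)/def2-SVP in the gas phase is 13.7 kcal/mol above the complex of the two partners, with H1-O8 at 1.37 Å (bond order 0.29), H4-C6 at 1.37 Å (0.42), H1-N1 at 1.15 Å (0.60), B4-H4 at 1.36 Å (0.51).

Does the transition state count as early or late? At the transition state the four forming and breaking bonds stand, on average, at 41% of their change in bond order; under 40% counts as early and over 60% as late, so it is central; the per cent of the stretch measures something else, the place on the way. Along the path the bonds change in one stage.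

How do the two bonds at H1 compare at the transition state? H1-O8 and H1-N1 are about equally far along at the transition state. And the two bonds at H4? At the transition state, B4-H4 and H4-C6 are about equally far along.

Past the summit, attention turns to O8 and C6, the atoms that receive H1 and H4. Where do these hydrogens stand on the far side? At 98% of the stretch of the path in which the bonds change the electronic energy at B3LYP-D3(BJ)/def2-SVP in the gas phase is 5.9 kcal/mol below the complex of the two partners, with H1-O8 at 0.97 Å (bond order 0.80), H4-C6 at 1.11 Å (0.86), H1-N1 at 1.95 Å (0.07), B4-H4 at 1.86 Å (0.08). The point at 98% of that stretch is not the path's end: its energy stands 8.1 kcal/mol above the minimum at the product end of the path. In the calculation the step has a reaction energy of -14.0 kcal/mol at B3LYP-D3(BJ)/def2-SVP in the gas phase, in electronic energy, between the minima at the two ends of the path.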